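In `C[N+:8](=[CH2:2])[CH-:5]/[CH:10]=[C:6](/F)[CH3:7]>>C[N:8]([CH3:2])/[CH:5]=[CH:10]\[C:6](F)=[CH2:7]` the bond H7-C2 has to form and the bond H7-C7 has to break. H7 leaves the methyl carbon C7 on C6, the carbon that bears fluorine, and arrives at the methylene carbon C2 on N8. The step drawn here, read from left to right, is a [1,6] shift of hydrogen from a methyl group, cis to the dipole on the far carbon of the vinyl group, to the methylene end of a vinyl azomethine ylide, giving an N-methyl-1-aminodiene.

What else differs between the two drawings? C7-C6 rises to a double bond, C6-C10 drops to a single bond, C10-C5 rises to a double bond and N8-C2 drops to a single bond. The positive charge on N8 and the negative charge on C5 stand in the reactant as drawn, and the product is drawn neutral.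

Where do the structures come from? The saddle point and the minima on both sides were optimised at B3LYP-D3(BJ)/def2-SVP in gas phase, and every other level in this text is a single point on those geometries. Two questions stay open: how high is the barrier at the geometry's own level, and what does each other level give for this step?

Energies are given in electronic energy at B3LYP-D3(BJ)/def2-SVP in the gas phase and a barrier is counted from the reactant at its lowest located minimum, unless something else is named. For the passage from `C=[N+](C)[CH-]/C=C(\C)F` to `C=C(F)/C=C\N(C)C`, the calculation finds a barrier of 6.5 kcal/mol in electronic energy above the reactant at its lowest located minimum at B3LYP-D3(BJ)/def2-SVP in the gas phase. Between the two ends of the step lies a reaction energy of -21.9 kcal/mol in electronic energy between the reactant and the product, each at its lowest located minimum at B3LYP-D3(BJ)/def2-SVP in the gas phase.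

What does B3LYP/def2-SVP give? The saddle point stands at a barrier of 8.5 kcal/mol in electronic energy above the reactant at its lowest located minimum at B3LYP/def2-SVP//B3LYP-D3(BJ)/def2-SVP in the gas phase. The step as a whole comes to a reaction energy of -21.5 kcal/mol in electronic energy between the reactant and the product, each at its lowest located minimum at B3LYP/def2-SVP//B3LYP-D3(BJ)/def2-SVP in the gas phase. With B3LYP-D3(BJ)/def2-SVP as the reference, B3LYP/def2-SVP//B3LYP-D3(BJ)/def2-SVP gives a barrier, counted from the reactant at its lowest located minimum, that is 2.0 kcal/mol higher, in electronic energy in the gas phase.

Now the basis set changes: what of B3LYP/6-31G(d)? This single point yields a barrier of 8.2 kcal/mol in electronic energy above the reactant at its lowest located minimum at B3LYP/6-31G(d)//B3LYP-D3(BJ)/def2-SVP in the gas phase. For the whole step there is a reaction energy of -22.8 kcal/mol in electronic energy between the reactant and the product, each at its lowest located minimum at B3LYP/6-31G(d)//B3LYP-D3(BJ)/def2-SVP in the gas phase. With B3LYP-D3(BJ)/def2-SVP as the reference, B3LYP/6-31G(d)//B3LYP-D3(BJ)/def2-SVP gives a barrier, counted from the reactant at its lowest located minimum, that is 1.7 kcal/mol higher, in electronic energy in the gas phase.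

A different functional comes next on that basis set: what does M06-2X/6-31G(d) assign? Its single point carries a barrier of 6.7 kcal/mol in electronic energy above the reactant at its lowest located minimum at M06-2X/6-31G(d)//B3LYP-D3(BJ)/def2-SVP in the gas phase. The two ends of the step are separated by a reaction energy of -26.0 kcal/mol in electronic energy between the reactant and the product, each at its lowest located minimum at M06-2X/6-31G(d)//B3LYP-D3(BJ)/def2-SVP in the gas phase. With B3LYP-D3(BJ)/def2-SVP as the reference, M06-2X/6-31G(d)//B3LYP-D3(BJ)/def2-SVP moves the barrier, counted from the reactant at its lowest located minimum, by no more than 0.2 kcal/mol, in electronic energy in the gas phase: the two values count as about the same.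

One level remains: what of PBE0-D3(BJ)/def2-SVP? The step meets a barrier of 4.8 kcal/mol in electronic energy above the reactant at its lowest located minimum at PBE0-D3(BJ)/def2-SVP//B3LYP-D3(BJ)/def2-SVP in the gas phase. From end to end it has a reaction energy of -22.1 kcal/mol in electronic energy between the reactant and the product, each at its lowest located minimum at PBE0-D3(BJ)/def2-SVP//B3LYP-D3(BJ)/def2-SVP in the gas phase. With B3LYP-D3(BJ)/def2-SVP as the reference, PBE0-D3(BJ)/def2-SVP//B3LYP-D3(BJ)/def2-SVP gives a barrier, counted from the reactant at its lowest located minimum, that is 1.7 kcal/mol lower, in electronic energy in the gas phase.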